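`C1CC1[C:8](/[CH:7]=[CH:5]\[CH3:6])=[O:2]>>C1CC1/[C:8](=[CH:7]/[CH:5]=[CH2:6])[OH:2]`

`O=[N+]([O-])c1ccc([C:8](/[CH:7]=[CH:5]\[CH3:6])=[O:2])cc1>>O=[N+]([O-])c1ccc(/[C:8](=[CH:7]/[CH:5]=[CH2:6])[OH:2])cc1`

Read from left to right, both reactions drawn here are of one class: each is a [1,5] sigmatropic shift of hydrogen from a methyl group, cis to the carbonyl group, to the oxygen of an enone or enal, giving a dienol.

The single change between the two structures is the group on C8: the cyclopropyl member carries a cyclopropyl ring there, and the 4-nitrophenyl member carries a benzene ring with a nitro group para to C8. The rest of each molecule is the same. C8 is the carbonyl carbon, double-bonded to O2 and joined to C7. C7 is double-bonded to C5, and C5 bears the methyl carbon C6, which holds H6.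

In both reactions the H6-C6 bond breaks and the H6-O2 bond forms. In the same step, C8-O2 drops to a single bond, C7-C8 rises to a double bond, C5-C7 drops to a single bond, and C6-C5 rises to a double bond.

The varied group stands on C8, which keeps the same three neighbours throughout. C8 is next to O2, the atom that receives H6, and three bonds away from C6, the atom that gives it up.

The products are dienols, each with a hydroxyl group on C8 beside the varied group and a terminal methylene at C6.

A barrier means, for both members, the height above the reactant at its lowest located minimum; the kind of energy and the medium stay the same throughout: electronic energy, in the gas phase; two barriers that lie 1.0 kcal/mol or less apart count as too close to call; the geometries come from B3LYP-D3(BJ)/def2-SVP for both levels.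

For the cyclopropyl member the barrier at B3LYP/def2-SVP is 29.0 kcal/mol, for the 4-nitrophenyl member it is 27.4 kcal/mol, a gap of 1.6 kcal/mol with the 4-nitrophenyl member as the lower.

At B3LYP-D3(BJ)/def2-SVP, the cyclopropyl member has a barrier of 28.4 kcal/mol and the 4-nitrophenyl member one of 26.9 kcal/mol, a gap of 1.5 kcal/mol with the 4-nitrophenyl member as the lower.

Set against B3LYP/def2-SVP, B3LYP-D3(BJ)/def2-SVP moves the cyclopropyl member's barrier by -0.6 kcal/mol and the 4-nitrophenyl member's by -0.5 kcal/mol; taken as the 4-nitrophenyl member's barrier less the cyclopropyl member's, the gap is -1.6 kcal/mol at B3LYP/def2-SVP and -1.5 kcal/mol at B3LYP-D3(BJ)/def2-SVP, a move of 0.1 kcal/mol.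

With 148 pairs of 120 reactions of this class counted, the median size of a barrier's move is 0.3 kcal/mol, that of a gap's move 0.1 kcal/mol; 0.5 kcal/mol or less is the move of eight gaps in ten; 57 of the pairs have a gap that is called at B3LYP/def2-SVP: at B3LYP-D3(BJ)/def2-SVP the order is kept in 47 of these, turned round in none and too close to call in 10; the class's count takes in this pair too.

With a further pair of the class in view, carry the gap over from B3LYP/def2-SVP to B3LYP-D3(BJ)/def2-SVP unchanged and allow 0.5 kcal/mol, which covers eight cases of ten; against a gap's 0.1 kcal/mol, a barrier's own median move is 0.3 kcal/mol: twice as much or more; none of these numbers says how accurate either level is.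

For this pair the gap's move is 0.1 kcal/mol: within the 0.5 kcal/mol that covers eight cases of ten; the order of the two holds, with the 4-nitrophenyl member the lower at B3LYP/def2-SVP as at B3LYP-D3(BJ)/def2-SVP.

How often such an estimate holds was counted on some computed cases of the class; for further cases it may hold less often.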